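`O=[c:3]1[o:4][c:6](-c2cccc(-c3ccccn3)c2)[n:5][s:8]1`

The reactant contains a five-membered ring that carries one exocyclic carbonyl oxygen. Within that ring, C3 bears the carbonyl oxygen and is joined to O4 and S8. C6 stands between O4 and N5 and bears the aryl group, a phenyl ring with a pyridyl group in the meta position. N5 is joined to S8. The step is drawn as `O=[c:3]1[o:4][c:6](-c2cccc(-c3ccccn3)c2)[n:5][s:8]1>>O=[C:3]=[O:4].c1ccc(-c2cccc([C:6]#[N+:5][S-:8])c2)nc1`. As drawn, from left to right, this step is a loss of carbon dioxide from a 1,3,4-oxathiazol-2-one to a nitrile sulfide.

Two ring bonds break, C6-O4 and S8-C3. C3 and O4 leave with the carbonyl oxygen as carbon dioxide. C6, N5 and S8 stay on the aryl group as a chain, with a triple bond drawn between C6 and N5 and formal charges on N5 and S8.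

The forecaster reasoned that both products were closed-shell and that the formation of carbon dioxide would drive the fragmentation, so it expected a single transition state with no intermediate. To the forecaster, the two breaking bonds were not equivalent. The forecaster argued that breaking a carbon-oxygen bond would cost more than breaking a carbon-sulfur bond. The forecaster reasoned that growing carbon dioxide character at C3 would ease the stretching of S8-C3. The forecaster concluded that S8-C3 would change first, with C6-O4 following in the same motion. The forecaster judged that the barrier would reflect the cost of breaking the two bonds against the gain from carbon dioxide and the triple bond, and it assumed that strong heating would be needed. The forecaster assumed that bond loss and the stability of carbon dioxide would roughly balance in the reaction energy, so it expected a transition state near the middle of the path.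

The level is B3LYP-D3(BJ)/def2-SVP in the gas phase and the energies are given in electronic energy, unless something else is named; a barrier is counted from the minimum at the reactant end of the path. Charges are IAO charges and bond orders are Wiberg bond orders in the IAO basis. The two bonds to watch along the path are C6-O4 and S8-C3. 1% into the stretch of the path in which the bonds change, the electronic energy at B3LYP-D3(BJ)/def2-SVP in the gas phase stands at 6.4 kcal/mol above the minimum at the reactant end of the path; C6-O4 is 1.45 Å long (bond order 0.96), S8-C3 is 1.84 Å long (0.98).

Where on the path does the climb reach its summit? The transition state comes at 48% of the stretch of the path in which the bonds change. The position of that saddle point in terms of C6-O4 and S8-C3 is the next matter. The blind forecast that the transition state would be central does not hold: judged by how far the bond changes have come at the transition state, 62% on average (under 40% early, over 60% late), the transition state is late; the per cent of the stretch says where it lies on the way, which is another measure.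

How high does the saddle point stand above the reactant? The climb comes out as a barrier of 40.7 kcal/mol in electronic energy above the minimum at the reactant end of the path at ωB97M-V/def2-TZVP//B3LYP-D3(BJ)/def2-SVP in the gas phase. On the path's own profile it is a barrier of 33.3 kcal/mol in electronic energy above the minimum at the reactant end of the path at B3LYP-D3(BJ)/def2-SVP in the gas phase. The blind forecast of 32.0 kcal/mol for the barrier in electronic energy above the minimum at the reactant end of the path at B3LYP-D3(BJ)/def2-SVP in the gas phase lies 1.3 kcal/mol under the calculated value and counts as a hit.

Do C6-O4 and S8-C3 change at the same time, or one after the other? The blind forecast that S8-C3 would change before C6-O4 along the path does not hold: along the path S8-C3 lags behind C6-O4. C6-O4 is half changed at 32% of the stretch of the path in which the bonds change, and S8-C3 is half changed at 48% of that stretch. As for the form of the whole change, the blind forecast that the path would run in one stage holds: along the path the bonds change in one stage.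

The bonds to watch at one further point are again C6-O4 and S8-C3. 98% into the stretch of the path in which the bonds change, the electronic energy at B3LYP-D3(BJ)/def2-SVP in the gas phase stands at 19.4 kcal/mol above the minimum at the reactant end of the path; C6-O4 is 2.48 Å long (bond order 0.02), S8-C3 is 2.72 Å long (0.11). The point at 98% of that stretch is not the path's end: its energy stands 11.2 kcal/mol above the minimum at the product end of the path. The step has an 8.2 kcal/mol reaction energy in electronic energy between the minima at the two ends of the path at B3LYP-D3(BJ)/def2-SVP in the gas phase. At this level and between these minima, the step is more uphill than the rough balance that the forecaster assumed.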